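Let us start with what the forecaster has in front of it: the two structures, the bonds that change, the level of theory, the medium and the question, with no number from the calculation. On the board we draw `COC[N:2]=[N+:3]=[N-:1].COC(=O)OC[C:7]#[CH:9]>>COC[n:2]1[n:3][n:1][c:7](COC(=O)OC)[cH:9]1`. The step drawn here, read from left to right, is a 1,3-dipolar cycloaddition of an azide to an alkyne. Partner A is `COC[N:2]=[N+:3]=[N-:1]`, which bears N1, N2 and N3, and partner B is `[CH:9]#[C:7]COC(=O)OC`, which bears C7 and C9.

Now we read the drawing. N1 is the terminal nitrogen, N3 the central one, and N2 the one joined to the methoxymethyl group. C7 is the internal alkyne carbon and carries the methylene group of the carbonate, and C9 is the terminal carbon with its hydrogen. Two bonds form, N2-C9 and N1-C7. The drawn product is a five-membered ring.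

The forecaster reasoned that the ether oxygen would act only as a mild inductive acceptor, so the azide should behave like a plain alkyl azide. The forecaster judged the triple bond to be close to an unactivated terminal alkyne, insulated from the carbonate by one methylene. From two such partners the forecaster expected a large frontier-orbital gap, and that gap should fix the height of its barrier. The forecaster expected the bond from N1 to C7 to be the more advanced of the two, because it mistakenly gave the terminal nitrogen the larger orbital amplitude, which in an azide's HOMO lies on the substituted nitrogen, and judged that C7 should be the more electrophilic carbon. The forecaster pictured both forming bonds as still long at the saddle point, with a small difference between them. The forecaster reasoned that the stabilization of the ring would develop only past the transition state. It concluded that the transition state would be central.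

We open the calculation at the saddle point. The path has a single stage, and the saddle point on it has a single imaginary frequency of 418i cm-1. We take the new bond at the terminal carbon, where the optimised structure has N2-C9 measuring 2.14 Å at the transition state. The forecast of 2.30 Å for N2-C9 turned out 0.16 Å too long. At N1 the calculation has N1-C7 measuring 2.24 Å. The forecast of 2.18 Å for N1-C7 turned out 0.06 Å too short, which counts as a hit. By these lengths, the guess that N1-C7 would be the more advanced bond does not hold: N2-C9 is the shorter. For scale we set down N2-C9 measuring 1.36 Å at the product end of the path and N1-C7 measuring 1.36 Å.

Lengths are one ruler, and the electrons give us another. For those we write a convention on the board: bond orders are Wiberg bond orders in the IAO basis and charges are IAO charges, at B3LYP-D3(BJ)/def2-SVP. The two new bonds show a bond order of 0.30 for N2-C9 at the transition state and a bond order of 0.27 for N1-C7. Inside the partners we find a bond order of 2.17 for N3-N1 and a bond order of 2.54 for C9-C7. Against the whole path, N2-C9 stands at 24% of its change in bond order, and N1-C7 stands at 20% of its change in bond order. For the pair, on average the two forming bonds stand at 22% of their change in bond order. The blind forecast that the transition state would be central does not hold: the transition state is early. In the motion across the saddle point, of the stretching of the two forming bonds in the imaginary mode, N1-C7 makes up 54%. As for charge, partner A has given up 0.04 e of charge at the transition state, and partner B has taken up 0.04 e of charge at the transition state.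

Now we put energies on the board. Unless the sentence names something else, read every energy as electronic energy at ωB97M-V/def2-TZVP on geometries from B3LYP-D3(BJ)/def2-SVP in the gas phase and every barrier as measured from the separated molecules. We begin with the frontier orbitals, where the gap from the HOMO of partner A to the LUMO of partner B at B3LYP-D3(BJ)/def2-SVP, 7.6 eV, is larger than the gap from the HOMO of partner B to the LUMO of partner A at B3LYP-D3(BJ)/def2-SVP, 6.8 eV. Across the whole step, the calculation has a reaction energy of -78.5 kcal/mol at ωB97M-V/def2-TZVP//B3LYP-D3(BJ)/def2-SVP in the gas phase, in electronic energy, between the separate, relaxed molecules of the two sides. Bending the partners into their saddle-point shapes has a price on each side: the electronic distortion energy of partner A at B3LYP-D3(BJ)/def2-SVP in the gas phase, 17.8 kcal/mol, is larger than that of partner B, 7.7 kcal/mol. Once bent, the two partners meet with an electronic interaction energy of -14.3 kcal/mol between the two distorted partners at the transition state at B3LYP-D3(BJ)/def2-SVP in the gas phase. The 17.8 kcal/mol of electronic energy to distort partner A, the 7.7 kcal/mol of electronic energy to distort partner B and the electronic interaction energy of -14.3 kcal/mol between them add up to the barrier of 11.2 kcal/mol in electronic energy above the separated molecules at B3LYP-D3(BJ)/def2-SVP in the gas phase. That leaves the figure this board has been building toward: the calculation arrives at a barrier of 16.9 kcal/mol at ωB97M-V/def2-TZVP//B3LYP-D3(BJ)/def2-SVP in the gas phase, in electronic energy, above the separated molecules. The blind forecast of 25.0 kcal/mol for the barrier in electronic energy above the separated molecules at ωB97M-V/def2-TZVP//B3LYP-D3(BJ)/def2-SVP in the gas phase turned out 8.1 kcal/mol too high.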